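The question is how high the barrier of this step is, and what that figure depends on.

In `CC[C:8]1=[CH:3][CH:5]=[CH:2]C1.C1COC([CH:9]=[O:7])O1>>CC[C@:8]12C[C@H:2]([CH:5]=[CH:3]1)[C@H:9](C1OCCO1)[O:7]2`, C8 carries an ethyl group and C2 a lone hydrogen, and a ring methylene ties these two carbons together. C9 is an aldehyde carbon bearing a five-membered acetal ring with two oxygens, and O7 is its carbonyl oxygen. C8 and C2 are the two ends of the diene. Two bonds form, C2-C9 and C8-O7. C5-C3 rises to a double bond, while C2-C5, C3-C8 and C9-O7 each drop to a single bond. The new ring runs through C2, C5, C3, C8, O7 and C9 and has six atoms.

As drawn, from left to right, this step is a hetero-Diels-Alder reaction of a diene with a heterodienophile.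

From the structures one would expect the carbonyl group to be a reluctant partner, since its pi bond should be strong and polar. The forecaster reasoned that the acetal was only mildly withdrawing and that the dienophile was not especially activated. The forecaster thought that the ethyl group would raise the diene's electron density a little, but it also expected a cost from the quaternary centre built at C8. The forecaster reasoned that trading two pi bonds for two sigma bonds would release energy, but it expected less gain than with an all-carbon partner. It also expected the diene's lost conjugation to cost energy.

An energy needs its convention first: unless the sentence names something else, read every energy as electronic energy at ωB97M-V/def2-TZVP on geometries from B3LYP-D3(BJ)/def2-SVP in the gas phase and every barrier as measured from the separated molecules. The calculation finds a barrier that comes to 10.7 kcal/mol above the separated molecules, in electronic energy at ωB97M-V/def2-TZVP//B3LYP-D3(BJ)/def2-SVP in the gas phase. The blind forecast of 27.0 kcal/mol for the barrier in electronic energy above the separated molecules at ωB97M-V/def2-TZVP//B3LYP-D3(BJ)/def2-SVP in the gas phase turned out 16.3 kcal/mol too high.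

One set of structures, the saddle point and the minima on both sides as optimised at B3LYP-D3(BJ)/def2-SVP, gives a barrier in electronic energy above the separated molecules in the gas phase of 6.0 kcal/mol at B3LYP-D3(BJ)/def2-SVP, 5.4 kcal/mol at B3LYP-D3(BJ)/6-31G(d), 11.0 kcal/mol at B3LYP-D3(BJ)/def2-TZVP, 11.1 kcal/mol at ωB97X-D/6-311+G(d,p) and 10.7 kcal/mol at ωB97M-V/def2-TZVP. Three comparisons come from these values. In the first, set against B3LYP-D3(BJ)/def2-SVP, B3LYP-D3(BJ)/6-31G(d)//B3LYP-D3(BJ)/def2-SVP moves the barrier, counted from the separated molecules, by 0.6 kcal/mol: the two values count as about the same; both barriers are in electronic energy in the gas phase. In the second, set against B3LYP-D3(BJ)/def2-SVP, B3LYP-D3(BJ)/def2-TZVP//B3LYP-D3(BJ)/def2-SVP raises the barrier, counted from the separated molecules, by 5.0 kcal/mol; both barriers are in electronic energy in the gas phase. In the third, set against B3LYP-D3(BJ)/def2-SVP, ωB97X-D/6-311+G(d,p)//B3LYP-D3(BJ)/def2-SVP raises the barrier, counted from the separated molecules, by 5.1 kcal/mol; both barriers are in electronic energy in the gas phase.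

The step leads to the bridged adduct `CC[C@@]12C=C[C@@H](C1)[C@H](C1OCCO1)O2`. The optimisation level gives a reaction energy that comes to -8.8 kcal/mol between the minima at the two ends of the path, in electronic energy at B3LYP-D3(BJ)/def2-SVP in the gas phase. The path ends with a reaction energy that comes to -12.9 kcal/mol between the minima at the two ends of the path, in electronic energy at ωB97M-V/def2-TZVP//B3LYP-D3(BJ)/def2-SVP in the gas phase. The separated species give a reaction energy that comes to -18.6 kcal/mol between the separate, relaxed molecules of the two sides, in electronic energy at ωB97M-V/def2-TZVP//B3LYP-D3(BJ)/def2-SVP in the gas phase. The blind forecast of -12.0 kcal/mol for the reaction energy in electronic energy between the separate, relaxed molecules of the two sides at ωB97M-V/def2-TZVP//B3LYP-D3(BJ)/def2-SVP in the gas phase turned out 6.6 kcal/mol too high.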